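What happens at the reacting atoms of this step, and how high is its barrier?

Let us read the structures slowly, and take the step as drawn: `[CH:9]#[N+:8][S-:6].CC(C)[C:4]1=[CH:7]CCC1>>CC(C)[C@@:4]12CCC[C@@H:7]1[CH:9]=[N:8][S:6]2`.

As drawn, from left to right, this step is a 1,3-dipolar cycloaddition of a nitrile sulfide to an alkene.

Start with the groups on the reacting atoms. The three-atom partner, `[CH:9]#[N+:8][S-:6]`, is an open chain of C9, N8 and S6. C9 carries one hydrogen and a triple bond to N8. N8 carries the formal positive charge, and S6, at the other end of the chain, carries the formal negative charge and no further group. The alkene, `CC(C)[C:4]1=[CH:7]CCC1`, is a cyclopentene, a ring of five carbons, and its double bond joins C7 and C4, both of them ring members. C4 carries an isopropyl group and no hydrogen. C7 carries one hydrogen, and its other neighbour is a ring methylene.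

Now the pairing. The drawing joins the carbon end of the chain to the alkene carbon that bears hydrogen: C9-C7 forms. The sulfur end meets the alkene carbon that bears the isopropyl group: S6-C4 forms. Two bonds form, and nothing breaks. C7-C4 drops to a single bond, and C9-N8 goes from a triple to a double bond.

In the product, `CC(C)[C@@:4]12CCC[C@@H:7]1[CH:9]=[N:8][S:6]2`, the formal charges on N8 and S6 are gone. Its new ring has five atoms, C4, C7, C9, N8 and S6, and it shares C7-C4 with the old carbon ring. C4 now bears S6 beside the isopropyl group, and C7 bears C9 beside its hydrogen.

Barriers from the separated molecules, in electronic energy, in the gas phase, on geometries optimised at B3LYP-D3(BJ)/def2-SVP.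

The barrier of this step: 3.8 kcal/mol at B3LYP-D3(BJ)/def2-SVP; 6.5 kcal/mol at B3LYP-D3(BJ)/def2-TZVP; the move, +2.7 kcal/mol.

That move has a median of +3.0 kcal/mol in its class (462 steps computed alike) and runs from +2.2 kcal/mol to +4.2 kcal/mol in eight of ten: this step lies inside that span.

For a next step of this class computed alike: add the class's median to the barrier at B3LYP-D3(BJ)/def2-SVP and allow for 1.2 kcal/mol: in eight of ten or more of these steps the sum lay that near the barrier at B3LYP-D3(BJ)/def2-TZVP.

For this step too the sum came within the allowance: 6.8 kcal/mol, 0.3 kcal/mol from its barrier at B3LYP-D3(BJ)/def2-TZVP; with nothing added the two barriers lie 2.7 kcal/mol apart; this step is one of the 462 steps counted.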